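In `C[Se@:1]([CH2:5][C:9](c1ccoc1)=[CH2:7])=[O:6]`, the selenium atom Se1 bears a methyl group, a doubly bonded oxygen O6 and the methylene carbon C5, and it is drawn as a stereocentre. C5 is joined to C9, which carries a furan ring, attached through a ring carbon not adjacent to the ring oxygen. C9 is doubly bonded to the terminal methylene carbon C7. C5 and C7 each carry two hydrogens and no other group. In this single step, the reacting atoms Se1, O6, C7, C9 and C5 form a ring of five atoms at the transition state. The new bond C7-O6 forms at the terminal carbon of the alkene, and the C5-Se1 bond breaks at the other end of the three-carbon chain. C9-C5 rises to a double bond, C7-C9 drops to a single bond, and Se1-O6 drops to a single bond. In the product `C[Se:1][O:6][CH2:7][C:9](c1ccoc1)=[CH2:5]`, O6 links Se1 to C7, selenium bears only the methyl group and O6, and C5 is the new terminal methylene carbon of the alkene.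

Of this reaction's class 33 reactions are computed by us and summarised on a card (the numbers of one class's reactions, counted together); each is, as drawn, a [2,3]-sigmatropic rearrangement of an allylic sulfoxide or selenoxide (the Mislow-Evans type); these reactions all start from allyl methyl selenoxide, or an allyl methyl selenoxide with a group on the middle carbon or an (E) group on the far end carbon of the allyl part. The level is ωB97M-V/def2-TZVP//B3LYP-D3(BJ)/def2-SVP in the gas phase, the energies are electronic, and a barrier counts from the minimum at the reactant end of the path. On the card the middle eight tenths of the barriers run from 14.9 kcal/mol to 19.0 kcal/mol, around a median of 16.5 kcal/mol. Estimating each member by the median of all the others gives a mean absolute error of 1.3 kcal/mol, and 82% of the members come out within two kcal/mol. For this reaction the estimate, the median of the other members, is 16.5 kcal/mol. The calculation on this reaction itself puts the barrier at 17.1 kcal/mol. The range of eight in ten of the card's barriers has this one inside it. The estimate is 0.6 kcal/mol too low; this miss is smaller than the card's mean error, 1.3 kcal/mol. At the saddle point, the card has C7-O6 between 2.06 Å and 2.15 Å in eight of ten reactions and estimates 2.12 Å; calculated: 2.10 Å; the card has C5-Se1 between 2.42 Å and 2.60 Å in eight of ten reactions and estimates 2.51 Å; calculated: 2.48 Å.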